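Which of the two paths that join `C=C/C=C/SCC` and `N#C/C=C/C#N` into a six-membered ring has the lower barrier, and what sets their transition states apart?

In the diene `CCS/[CH:4]=[CH:8]/[CH:3]=[CH2:5]` the ethylthio group sits on C4, one end of the chain C4, C8, C3, C5. The other end, C5, is a methylene end with no substituent, and the inner carbons C8 and C3 carry hydrogen alone. In `N#C/[CH:1]=[CH:9]/C#N` each carbon of the double bond, C1 and C9, carries one cyano group, and the two cyano groups stand trans across C1-C9. C4 has to meet C9, and C5 has to meet C1.

Both paths make the same two bonds: C5-C1 forms and C4-C9 forms. C3-C8 rises to a double bond, while C5-C3, C8-C4 and C1-C9 each drop to a single bond. On either path the reacting atoms form a ring of six atoms at the transition state. In the product, C8 and C3 hold the one double bond of the ring, the ethylthio group stands on C4, and the cyano groups stand on the neighbours C1 and C9. The paths part in the configuration drawn at C1 and C9: path 1 leads to `CCS[C@@H]1C=CC[C@H](C#N)[C@H]1C#N`, and path 2 leads to `CCS[C@@H]1C=CC[C@@H](C#N)[C@@H]1C#N`.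

The forecaster reasoned that on path 2 the cyano group on C9 would lie inside next to C4. On path 1 the inside cyano group would stand on C1. It reasoned that the sulfur lone pair would enrich C4 (probably a mistake, as that lone pair mainly enriches C8 and C5) and that an inside cyano group would draw stabilisation from the developing pi system. On that reasoning, the stabilisation should be greater beside C4 than beside C1. The forecaster assumed that the ethylthio group would leave that cyano group undisturbed. The forecaster judged that the stabilisation at the C4-C9 end would matter for the barrier height. The forecaster expected that path 2 would have the lower barrier.

The level is ωB97M-V/def2-TZVP//B3LYP-D3(BJ)/def2-SVP in the gas phase and the energies are given in electronic energy, unless something else is named; a barrier is counted from the separated molecules. The blind forecast that path 2 would have the lower barrier does not hold: the barrier in electronic energy above the separated molecules at ωB97M-V/def2-TZVP//B3LYP-D3(BJ)/def2-SVP in the gas phase on path 1, 13.2 kcal/mol, and that on path 2, 13.8 kcal/mol, are about the same.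

The charges are IAO charges and the bond orders are of Wiberg's kind, in the IAO basis, at B3LYP-D3(BJ)/def2-SVP. How far have C5-C1 and C4-C9 come at each saddle point? Path 1 reaches its transition state with lengths of 2.03 Å for C5-C1 and 2.50 Å for C4-C9 at the transition state of path 1. At the transition state of path 1, C5-C1 is further along than C4-C9. Path 2 comes to its transition state with lengths of 2.09 Å for C5-C1 and 2.38 Å for C4-C9 at the transition state of path 2. At the transition state of path 2, C4-C9 is less advanced than C5-C1.

Now the two barriers, set against each other. In the calculation, the barrier in electronic energy above the separated molecules at ωB97M-V/def2-TZVP//B3LYP-D3(BJ)/def2-SVP in the gas phase of path 2 and that of path 1 lie 0.6 kcal/mol apart, which counts as about the same. Path 1 and path 2 lie too close to name a winner.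

What separates the two saddle points, bond by bond? For the bond at the methylene end, C5-C1 at the transition state of path 1, 2.03 Å, is shorter than that bond at the transition state of path 2, 2.09 Å. For the bond at the sulfur-bearing end, C4-C9 at the transition state of path 2, 2.38 Å, is shorter than that bond at the transition state of path 1, 2.50 Å. As for the place of the saddle point along the path, the transition state is early in both paths. The two paths are about the same in the charge on C5, the charge on C4, the charge on C1 and the charge on C9, all at the transition state.

The two products remain to be compared. On that side of the reaction, the reaction energy in electronic energy between the separate, relaxed molecules of the two sides at ωB97M-V/def2-TZVP//B3LYP-D3(BJ)/def2-SVP in the gas phase on path 1, -45.1 kcal/mol, is higher than that on path 2, -46.3 kcal/mol. For the barriers at the geometry's own level, the barrier in electronic energy above the separated molecules at B3LYP-D3(BJ)/def2-SVP in the gas phase on path 1, 6.5 kcal/mol, and that on path 2, 7.4 kcal/mol, are about the same.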